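Let us put the step on the board and read it: `C[C:7]([CH-:1][N+:3](c1cccnc1)=[CH2:9])=[C:5](C)[CH3:10]>>C/[C:7](=[CH:1]/[N:3](c1cccnc1)[CH3:9])[C:5](C)=[CH2:10]`. N3 carries three groups: the methylene carbon C9, the ylide carbon C1 and a pyridine ring. C1 has one hydrogen and is joined to C7, which bears a methyl group and stands double-bonded to C5. C5 bears two methyl groups, and one of them, C10, holds H10, the hydrogen we are going to follow.

As drawn, from left to right, this step is a [1,6] shift of hydrogen from a methyl group, cis to the dipole on the far carbon of the vinyl group, to the methylene end of a vinyl azomethine ylide, giving an N-methyl-1-aminodiene.

What has to happen on the board? H10-C10 breaks, H10-C9 forms, and C9 becomes a methyl group on N3. The drawing also asks for electrons to move through the framework: C10-C5 rises to a double bond, C7-C1 rises to a double bond, C5-C7 drops to a single bond, and N3-C9 drops to a single bond. So we have open questions. How long are H10-C9 and H10-C10 at the saddle point? Where between reactant and product does it lie? How high is it?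

The optimised structure has H10-C9 at 1.59 Å and H10-C10 at 1.23 Å at the transition state. The two ends of the path give our reference: H10-C10 measuring 1.12 Å at the reactant end of the path, and H10-C9 measuring 1.10 Å at the product end of the path.

Now for bond orders. Charges are IAO charges and bond orders are Wiberg bond orders in the IAO basis, at B3LYP-D3(BJ)/def2-SVP. How far has each of our two bonds come? H10-C9 has made 27% of its change in bond order at the transition state, and H10-C10 has made 28% of its change in bond order. At the transition state, H10-C10 and H10-C9 are about equally far along, with a synchronicity of 0.97 at the transition state.

What about the framework? Along the carbon chain we find a C7-C1 bond order of 1.37 at the transition state and a C5-C7 bond order of 1.44. Beside them stand a C10-C5 bond order of 1.23 and an N3-C9 bond order of 1.22.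

Does the charge on the travelling hydrogen shift? We find 0.13 e on H10 at the reactant end of the path, then 0.14 e on H10 at the transition state.

Where does all this place the saddle point? This is an early transition state, and along the path the bonds change in one stage.

Now the energies. Unless something else is named, barriers are counted from the reactant at its lowest located minimum and given in electronic energy, in the gas phase, at ωB97M-V/def2-TZVP//B3LYP-D3(BJ)/def2-SVP. In the calculation, the climb comes out as a barrier of 5.6 kcal/mol in electronic energy above the reactant at its lowest located minimum at ωB97M-V/def2-TZVP//B3LYP-D3(BJ)/def2-SVP in the gas phase. Where does the step end? The computed answer is a -32.1 kcal/mol reaction energy in electronic energy between the reactant and the product, each at its lowest located minimum at ωB97M-V/def2-TZVP//B3LYP-D3(BJ)/def2-SVP in the gas phase.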